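What can be read off the drawing before any number is asked for? The reactant `C=[C:2]([CH:6]=O)[C@@H:3](N)[NH:1]C` has C2 at its centre. C2 carries a terminal methylene group by a double bond, the aldehyde carbon C6, and the carbon C3. C3 in turn bears a free amino group and the methylamino nitrogen N1. The products are `C=[C:2]=[CH:3]N` and `C[NH:1][CH:6]=O`. To get there, N1-C6 forms, C2-C6 breaks and C3-N1 breaks, while C3-C2 rises to a double bond. The reacting atoms N1, C6, C2 and C3 make up a ring of four atoms at the transition state.

What would one say from the structures alone? The forecaster reasoned that the nucleophilic event would open the sequence, with N1 bonding to C6 while the carbonyl oxygen would take up negative charge. It reasoned that C2-C6 should lengthen only once the new bond is developed. From this ordering the forecaster concluded that the path would run in two stages through one saddle point, with a fragmentation phase expected behind it and no minimum in between. The transition state should lie midway. The forecaster argued that a four-centre arrangement, a poor donor (a mistaken premise, as the amine nitrogen N1 is a good lone-pair donor) and a carbon-carbon bond to break should all add to the cost, and it guessed a barrier on that reasoning.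

Two conventions have to be fixed before anything can be checked. For the bonds, by bond order is meant the Wiberg bond order in the IAO basis. For the energies, the level is B3LYP-D3(BJ)/def2-SVP in the gas phase and the energies are given in electronic energy, unless something else is named; a barrier is counted from the minimum at the reactant end of the path.

Where do the atoms stand near the start of the stretch, and what has it cost to get there? In the calculation, at 24% of the stretch of the path in which the bonds change the electronic energy at B3LYP-D3(BJ)/def2-SVP in the gas phase is 25.7 kcal/mol above the minimum at the reactant end of the path, with N1-C6 at 1.90 Å (bond order 0.38), C2-C6 at 1.52 Å (0.93), C3-N1 at 1.62 Å (0.83).

The next thing to know is where the top lies. The transition state comes at 52% of the stretch of the path in which the bonds change. On the position itself, the blind forecast that the transition state would be central holds: judged by how far the bond changes have come, the transition state is central.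

How high is that top? The path's own summit corresponds to a barrier of 45.4 kcal/mol in electronic energy above the minimum at the reactant end of the path at B3LYP-D3(BJ)/def2-SVP in the gas phase. A single-point energy on the same geometries yields a barrier of 50.1 kcal/mol in electronic energy above the minimum at the reactant end of the path at ωB97M-V/def2-TZVP//B3LYP-D3(BJ)/def2-SVP in the gas phase. The blind forecast of 36.0 kcal/mol for the barrier in electronic energy above the minimum at the reactant end of the path at B3LYP-D3(BJ)/def2-SVP in the gas phase was 9.4 kcal/mol too low.

A sceptic then wants the sequence of the three bonds, each by its own mark. For the new bond, N1-C6 is half changed at 40% of the stretch of the path in which the bonds change. For the bond from carbon to the leaving nitrogen, C3-N1 is half changed at 43% of that stretch. For the carbon-carbon bond, C2-C6 is half changed at 74% of that stretch. Pairwise, along the path N1-C6 and C3-N1 change together, and along the path C3-N1 changes before C2-C6. Now the sequence that had been called in advance. The blind forecast that N1-C6 would change before C2-C6 along the path holds: along the path C2-C6 lags behind N1-C6.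

Does that sequence split the path into parts? The forecast that the path would run in two stages does not hold: the path has a single stage.

What remains to be looked at is the far end of the stretch, where the two fragments are to be checked for any remaining tie: at 100% of the stretch of the path in which the bonds change the electronic energy at B3LYP-D3(BJ)/def2-SVP in the gas phase is 26.1 kcal/mol above the minimum at the reactant end of the path, with N1-C6 at 1.40 Å (bond order 1.12), C2-C6 at 2.50 Å (0.05), C3-N1 at 2.80 Å (0.00).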